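What barrier, what lengths of the two forming bonds and what position of the transition state belong to the step `Cl[C:8]#[N+:1][N-:6]c1ccccc1.CO[C:3]#[CH:2]>>CO[c:3]1[n:6](-c2ccccc2)[n:1][c:8](Cl)[cH:2]1`?

The forecaster could see the structures, the bonds that change, the level and the medium; it could see no energy, no length, no bond order and no charge. The step drawn here, read from left to right, is a 1,3-dipolar cycloaddition of a nitrile imine to an alkyne. Partner A is `Cl[C:8]#[N+:1][N-:6]c1ccccc1`, which bears N1, N6 and C8, and partner B is `[CH:2]#[C:3]OC`, which bears C2 and C3. In partner A the atoms run C8, N1, N6 in a chain, with a formal plus charge on N1 and a formal minus charge on N6. C8 bears the chlorine and N6 bears the phenyl group. Partner B has a triple bond between C2 and C3, with the methoxy group on C3 and a hydrogen on C2. C8-C2 forms and N6-C3 forms, and a five-membered ring closes in `COc1cc(Cl)nn1-c1ccccc1`.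

From these structures the forecaster reasoned that the chlorine would make C8 the electrophilic end of the dipole and that N6 would be its nucleophilic end. It reasoned that the lone pair of the methoxy group should push electron density onto C2 and leave C3 as the electron-poor end. The forecaster expected the filled orbital of the alkyne at C2 to reach the empty orbital at C8. That pairing should bring C8-C2 well forward at the transition state. The forecaster expected N6-C3 to stay noticeably longer because N6 and C3 should be less complementary and the phenyl and methoxy groups should get in each other's way. It reasoned that a reactive dipole and an electron-rich alkyne should suit each other and that the electronic barrier should be modest. The forecaster reasoned that bringing two molecules together should cost entropy and that this cost should add to the electronic barrier. The forecaster expected an early transition state because the step should be strongly exergonic.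

Now the saddle point itself. The calculation locates it with a single imaginary frequency of 244i cm-1. The optimised structure has a C8-C2 distance of 2.45 Å at the transition state. The forecast of 2.15 Å for C8-C2 proved 0.30 Å too short. The other forming bond shows an N6-C3 distance of 2.46 Å. The forecast of 2.50 Å for N6-C3 proved 0.04 Å too long, which counts as a hit. C8-C2 and N6-C3, however, proved much closer to each other in length than the forecaster expected. The closed ring carries a C8-C2 distance of 1.42 Å at the product end of the path and an N6-C3 distance of 1.37 Å.

How far have the bonds come at the saddle point? Charges are IAO charges and bond orders are Wiberg bond orders in the IAO basis, at B3LYP-D3(BJ)/def2-SVP. The bond order of C8-C2 at the transition state, 0.17, and that of N6-C3, 0.13, are about the same. C8-C2 has covered 13% of the way to its product bond order at the transition state, and N6-C3 has covered 11% of the way to its product bond order. On average the two forming bonds stand at 12% of their change in bond order. On the position of the saddle point, the blind forecast that the transition state would be early holds: the saddle point is early.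

C8-C2 and N6-C3 are about equally far along at the transition state, with a synchronicity of 0.91 at the transition state. Of the stretching of the two forming bonds in the imaginary mode, C8-C2 makes up 64%. Along the path the bonds change in one stage. Inside the partners the transition state holds an N1-N6 bond order of 1.44 at the transition state, a C8-N1 bond order of 2.00 and a C2-C3 bond order of 2.57.

The energies come next. Here the level is B3LYP-D3(BJ)/def2-TZVP//B3LYP-D3(BJ)/def2-SVP in the gas phase, energies are told in free energy (harmonic, 1 M) and a barrier is measured from the separated molecules, save where something else is named. Among the frontier orbitals, the gap from the HOMO of partner A to the LUMO of partner B at B3LYP-D3(BJ)/def2-SVP, 7.4 eV, is larger than the gap from the HOMO of partner B to the LUMO of partner A at B3LYP-D3(BJ)/def2-SVP, 4.2 eV. For the cost of deformation, the electronic distortion energy of partner A at B3LYP-D3(BJ)/def2-SVP in the gas phase, 6.8 kcal/mol, is larger than that of partner B, 3.8 kcal/mol. Set beside this comes an electronic interaction energy of -9.2 kcal/mol between the two distorted partners at the transition state at B3LYP-D3(BJ)/def2-SVP in the gas phase. The step as a whole comes with a reaction energy of -94.4 kcal/mol at B3LYP-D3(BJ)/def2-TZVP//B3LYP-D3(BJ)/def2-SVP in the gas phase, in free energy (harmonic, 1 M), between the separate, relaxed molecules of the two sides.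

How high is the barrier? The barrier in free energy (harmonic, 1 M) above the separated molecules in the gas phase, always with the saddle point and the minima on both sides as optimised at B3LYP-D3(BJ)/def2-SVP, comes to 11.5 kcal/mol at B3LYP-D3(BJ)/def2-SVP, 17.0 kcal/mol at M06-2X/def2-TZVP, 14.5 kcal/mol at ωB97X-D/def2-SVP, 17.0 kcal/mol at ωB97X-D/def2-TZVP and 13.9 kcal/mol at B3LYP-D3(BJ)/def2-TZVP. The blind forecast of 20.0 kcal/mol for the barrier in free energy (harmonic, 1 M) above the separated molecules at B3LYP-D3(BJ)/def2-TZVP//B3LYP-D3(BJ)/def2-SVP in the gas phase proved 6.1 kcal/mol too high. For steps of this kind the more reliable ωB97M-V/def2-TZVP puts the reaction energy about 11 kcal/mol lower than B3LYP-D3(BJ)/def2-TZVP does, which would make it about -105 kcal/mol in free energy for this step.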